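`C=CC[N+:6](=[CH2:8])[O-:4].CCOC(=O)[C:2]#[CH:5]`

An allyl group sits on the nitrogen N6 of the nitrone `C=CC[N+:6](=[CH2:8])[O-:4]`, and an ethyl ester group sits on C2 of the alkyne `CCOC(=O)[C:2]#[CH:5]`; the product as drawn is `C=CC[N:6]1[CH2:8][C:2](C(=O)OCC)=[CH:5][O:4]1`. The step drawn here, read from left to right, is a 1,3-dipolar cycloaddition of a nitrone to an alkyne.

Start with the nitrone. N6 carries three neighbours: the allyl group, the oxygen O4 and the methylene carbon C8. N6 is joined to C8 by a double bond and bears the formal positive charge, while O4 bears the formal negative charge. C8 has two hydrogens and no substituent, and O4 has no neighbour besides N6. The allyl group ends in a carbon-carbon double bond, held off from N6 by a methylene link, and that double bond appears unchanged on the right of the arrow.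

The alkyne is a terminal one. C5 carries a single hydrogen, and C2 carries the carbonyl carbon of the ester group, which places the ester directly on the triple bond. The ethyl part of the ester lies outside the reacting atoms and is the same on both sides of the arrow.

Two bonds form. The new bond C8-C2 joins the methylene end of the nitrone to the alkyne carbon with the ester group, and the new bond O4-C5 joins the oxygen to the alkyne carbon with the hydrogen. C8-N6 drops to a single bond. C2-C5, a triple bond on the left, is a double bond on the right. In the product a new five-membered ring closes through N6, C8, C2, C5 and O4; N6 and O4 are neutral, N6 still bears the allyl group, and C2 bears the ester group on the ring double bond.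

Electronic energies in the gas phase, barriers from the complex of the two partners; both levels on geometries from B3LYP-D3(BJ)/def2-SVP. From the separated molecules this step's barrier at B3LYP-D3(BJ)/def2-SVP reads 1.5 kcal/mol; they first bind to a complex 9.1 kcal/mol below them, and from that complex the barriers here are counted. The depth of the complex is no sharp number here: in a double-zeta basis close partners borrow each other's basis functions, and that lowers both the complex and the transition state by a few kcal/mol against the separated molecules. At B3LYP-D3(BJ)/def2-SVP this step's barrier is 10.6 kcal/mol, at B3LYP-D3(BJ)/def2-TZVP 12.3 kcal/mol: a move by +1.7 kcal/mol. Its class, 230 steps computed alike, has a median of +2.1 kcal/mol for that change, with eight of ten from +1.3 kcal/mol to +2.6 kcal/mol: this step lies inside that span. For a next step of this class computed alike: add the class's median to the barrier at B3LYP-D3(BJ)/def2-SVP and allow for 0.8 kcal/mol: in eight of ten or more of these steps the sum lay that near the barrier at B3LYP-D3(BJ)/def2-TZVP. For this step too the sum came within the allowance: 12.7 kcal/mol, 0.4 kcal/mol from its barrier at B3LYP-D3(BJ)/def2-TZVP; taken as it is, the barrier at B3LYP-D3(BJ)/def2-SVP misses that at B3LYP-D3(BJ)/def2-TZVP by 1.7 kcal/mol; this step is itself among the 230 steps counted.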